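Two new bonds have to be made in `[CH2:2]=[NH+:5][CH2-:7].CC(C)(C)O/[CH:1]=[CH:8]\C>>CC(C)(C)O[C@H:1]1[CH2:7][NH:5][CH2:2][C@H:8]1C`: C2-C8 and C7-C1. Nothing comes away from the skeleton. C2-N5 drops to a single bond, and C8-C1 drops to a single bond. As drawn, from left to right, this step is a 1,3-dipolar cycloaddition of an azomethine ylide to an alkene.

Reading the partners as a synthetic chemist does, I see a three-atom unit running C2, N5, C7, with a formal plus charge on N5 and a formal minus charge on C7. The alkene carries the tert-butoxy group on C1 and a methyl group on C8. C7 is joined to C1 and C2 to C8, so a ring closes in the product: five atoms, namely C1, C7, N5, C2 and C8, with the nitrogen keeping its hydrogen and both formal charges gone.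

As someone who plans routes, I read each figure with its level attached. The saddle point and the minima on both sides were optimised at B3LYP-D3(BJ)/def2-SVP in gas phase, and every other level here is a single point on those structures. At the saddle point the reacting atoms form a ring of five atoms, and the arrangement is endo, with methyl as the reference group. How high is the barrier at the level that found these structures, and what is the energy of the whole step? What do the single points then make of both numbers?

Unless something else is named, an energy here is an electronic energy at B3LYP-D3(BJ)/def2-SVP in the gas phase and a barrier is counted from the separated molecules. The calculation finds a 2.8 kcal/mol barrier at B3LYP-D3(BJ)/def2-SVP in the gas phase, in electronic energy, above the separated molecules. For the whole step, it has a -62.9 kcal/mol reaction energy at B3LYP-D3(BJ)/def2-SVP in the gas phase, in electronic energy, between the separate, relaxed molecules of the two sides.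

The next stop is B3LYP/def2-SVP, which carries the same basis set. Here the structures from the optimisation yield an 11.0 kcal/mol barrier at B3LYP/def2-SVP//B3LYP-D3(BJ)/def2-SVP in the gas phase, in electronic energy, above the separated molecules. From B3LYP-D3(BJ)/def2-SVP to B3LYP/def2-SVP//B3LYP-D3(BJ)/def2-SVP the barrier, counted from the separated molecules, rises by 8.2 kcal/mol; both barriers are in electronic energy in the gas phase. For the whole step, this single point has a -55.0 kcal/mol reaction energy at B3LYP/def2-SVP//B3LYP-D3(BJ)/def2-SVP in the gas phase, in electronic energy, between the separate, relaxed molecules of the two sides.

Then comes PBE0-D3(BJ)/def2-TZVP, with a different functional and a different basis set, again on those structures. This single point returns a 4.0 kcal/mol barrier at PBE0-D3(BJ)/def2-TZVP//B3LYP-D3(BJ)/def2-SVP in the gas phase, in electronic energy, above the separated molecules. Its figure for the whole step is a -68.2 kcal/mol reaction energy at PBE0-D3(BJ)/def2-TZVP//B3LYP-D3(BJ)/def2-SVP in the gas phase, in electronic energy, between the separate, relaxed molecules of the two sides. From B3LYP-D3(BJ)/def2-SVP to PBE0-D3(BJ)/def2-TZVP//B3LYP-D3(BJ)/def2-SVP the barrier, counted from the separated molecules, rises by 1.2 kcal/mol; both barriers are in electronic energy in the gas phase.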